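How do I get from the drawn structures of this step to its barrier, and what carries over to a next step of its kind?

Take the groups at the reacting atoms, in the reaction as drawn: `C[C@]1(C(F)(F)F)C[C@@H:9]2[N:3]=[N:1][C@H:8]1[CH:4]=[N:6]2>>C[C@]1(C(F)(F)F)C[CH:9]=[N:6][CH:4]=[CH:8]1.[N:1]#[N:3]`. The step drawn here, read from left to right, is a retro-Diels-Alder loss of dinitrogen from the bicyclic adduct of an azine and an alkene. The two bridgeheads of the reactant are C8 and C9, and each bears one hydrogen. Three bridges of two atoms join them. The first is the nitrogen pair N1 and N3, linked by a double bond, with N1 on C8 and N3 on C9. The second runs from C8 through C4, which bears one hydrogen, to N6 on C9, with a double bond between C4 and N6. The third is carbon only: a methylene group on C9 and, on C8, a quaternary carbon bearing a methyl and a trifluoromethyl group. Two bonds break, C8-N1 and N3-C9, and N1-N3 rises to a triple bond in the departing dinitrogen. C8-C4 and C9-N6 each rise to a double bond, while N6-C4 drops to a single bond. The new six-membered ring has its two double bonds linked through N6.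

The geometries come from B3LYP-D3(BJ)/def2-SVP; the barriers, electronic energies in the gas phase, count from the reactant at its lowest located minimum. This step's barrier reads 7.4 kcal/mol at B3LYP/def2-SVP and 7.7 kcal/mol at B3LYP-D3(BJ)/def2-SVP, a move by +0.3 kcal/mol. Of its class 376 steps are computed alike: for them that move has a median of +0.3 kcal/mol, and eight of ten lie between +0.1 kcal/mol and +0.6 kcal/mol: this step lies inside that span. A small median move, +0.3 kcal/mol: the allowance is what to mind; what carries over to a next step computed alike is the barrier at B3LYP/def2-SVP plus the class's median, with an allowance of 0.3 kcal/mol, as an estimate of the barrier at B3LYP-D3(BJ)/def2-SVP: of the steps counted, eight of ten or more bear that out. Taken as it is, this step's barrier at B3LYP/def2-SVP misses the one at B3LYP-D3(BJ)/def2-SVP by 0.3 kcal/mol; the class's median added gives a sum of 7.7 kcal/mol, 0.0 kcal/mol away: within the allowance. This step belongs to the 376 steps counted.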